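`COC(OC)[S@@:4](=[O:9])[S:1][CH2:3]c1ccccc1`

How does replacing the dimethoxymethyl group on S4 by a pentafluorophenyl group change the barrier and the transition state of this elimination?

In `COC(OC)[S@@:4](=[O:9])[S:1][CH2:3]c1ccccc1`, S4 carries the dimethoxymethyl group, the oxygen O9 and S1, and S1 is joined to C3, a methylene carbon that bears H3 and a phenyl ring. The partner `[O:9]=[S@:4]([S:1][CH2:3]c1ccccc1)c1c(F)c(F)c(F)c(F)c1F` has the same S1 and C3 fragment, with a pentafluorophenyl group on S4. The change sits directly on S4, an atom that loses a bond. The step as drawn is `COC(OC)[S@@:4](=[O:9])[S:1][CH2:3]c1ccccc1>>COC(OC)[S:4][OH:9].c1ccc([CH:3]=[S:1])cc1`. H3-O9 forms, H3-C3 and S1-S4 break, C3-S1 rises to a double bond, and S4-O9 drops to a single bond. One product is `[S:1]=[CH:3]c1ccccc1` in both members; the other keeps the varied group on S4, now joined through O9 to H3.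

From these structures the forecaster reasoned that the electron-poor ring would lower the basicity of O9 and by itself slow the hydrogen transfer. It reasoned that the same ring would also polarize and weaken S1-S4 and stabilize the fragment leaving on S4. The forecaster assumed that bond breaking at sulfur would run ahead of the hydrogen transfer and outweigh the basicity effect. The two oxygens of the dimethoxymethyl group were expected to withdraw only weakly from S4. The forecaster concluded that the pentafluorophenyl member should have the lower barrier and that the two opposing effects would partly cancel in the gap.

Energies are given in electronic energy at ωB97M-V/def2-TZVP//B3LYP-D3(BJ)/def2-SVP in the gas phase and a barrier is counted from the reactant at its lowest located minimum, unless something else is named. On the order of the two barriers, the blind forecast that the pentafluorophenyl member would have the lower barrier holds: the barrier in electronic energy above the reactant at its lowest located minimum at ωB97M-V/def2-TZVP//B3LYP-D3(BJ)/def2-SVP in the gas phase for the pentafluorophenyl member, 28.3 kcal/mol, is lower than that for the dimethoxymethyl member, 29.9 kcal/mol. Concerning the size of the gap, the blind forecast of 3.0 kcal/mol for the gap by which the pentafluorophenyl member would lie below the other, both barriers taken in electronic energy above the reactant at its lowest located minimum at ωB97M-V/def2-TZVP//B3LYP-D3(BJ)/def2-SVP in the gas phase, came out 1.4 kcal/mol too large, which counts as a hit. From one member to the other, the barrier in electronic energy above the reactant at its lowest located minimum at ωB97M-V/def2-TZVP//B3LYP-D3(BJ)/def2-SVP in the gas phase of the dimethoxymethyl member lies 1.6 kcal/mol above that of the pentafluorophenyl member.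

By bond order is meant the Wiberg bond order in the IAO basis, by charge the IAO charge, at B3LYP-D3(BJ)/def2-SVP. Along the reaction path, the transition state is central in both members. The bond on S4 that breaks is S1-S4, and H3 moves between C3 and O9. At the transition state of the dimethoxymethyl member, H3-O9, H3-C3 and S1-S4 are about equally far along. H3-O9 and S1-S4 are about equally far along at the transition state of the pentafluorophenyl member, and H3-C3 and H3-O9 are about equally far along at the transition state of the pentafluorophenyl member. Turning to distances and charges, the two members are about the same in the H3-O9 distance, the H3-C3 distance, the S1-S4 distance, the charge on H3, the charge on C3 and the charge on O9, all at the transition state.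

S4 carries the varied group, and its charge is the next question. The charge on S4 at the transition state of the dimethoxymethyl member, 0.58 e, is more negative than that at the transition state of the pentafluorophenyl member, 0.76 e. At the other end of S1-S4 the calculation has S1 with a charge of -0.06 e at the transition state of the dimethoxymethyl member and S1 with a charge of -0.04 e at the transition state of the pentafluorophenyl member.

At the end of the path, the reaction energy in electronic energy between the separate, relaxed molecules of the two sides at ωB97M-V/def2-TZVP//B3LYP-D3(BJ)/def2-SVP in the gas phase for the pentafluorophenyl member, 15.5 kcal/mol, is lower than that for the dimethoxymethyl member, 19.5 kcal/mol. The last point concerns the two barriers again: the barrier in electronic energy above the reactant at its lowest located minimum at B3LYP-D3(BJ)/def2-SVP in the gas phase for the pentafluorophenyl member, 17.5 kcal/mol, and that for the dimethoxymethyl member, 17.3 kcal/mol, are about the same.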